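Which atoms make up the ring in which the bonds change in `CC(=O)[C@@H:7]([CH2:9]c1ccccc1)[O:8][CH:6]=[O:2]>>CC(=O)/[CH:7]=[CH:9]\c1ccccc1.[O:8]=[CH:6][OH:2]`, and what happens along that ring?

At the saddle point the reacting atoms form a ring of six: H9, O2, C6, O8, C7 and C9, read around in that order, with H9 standing between C9 and O2.

As drawn, from left to right, this step is an ester pyrolysis (syn elimination of an acid from a carboxylic or carbonic ester).

Let us take the reactant atom by atom. It is a formate ester, `CC(=O)[C@@H:7]([CH2:9]c1ccccc1)[O:8][CH:6]=[O:2]`. C6 carries one hydrogen, a double bond to O2 and a single bond to O8, and O8 links C6 to C7. C7 is the stereocentre of the molecule: besides O8 it bears a hydrogen, an acetyl group and C9. C9 is a methylene carbon that bears H9, a second hydrogen and a phenyl ring. O2 is the carbonyl oxygen of the ester and bears no hydrogen as drawn. The acetyl group and the phenyl ring hold none of the atoms whose bonds change.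

Now the changes, as drawn. The hydrogen H9 leaves C9 for O2: H9-C9 breaks and H9-O2 forms. C7-O8 breaks, and this parts the formate unit from the carbon chain. C9-C7 rises to a double bond. Within the formate unit, O8-C6 rises to a double bond and C6-O2 drops to a single bond.

Two products are drawn. The enone `CC(=O)/[CH:7]=[CH:9]\c1ccccc1` has a new carbon-carbon double bond, with the acetyl group on C7 and the phenyl ring on C9 on the same side of it as drawn. Formic acid `[O:8]=[CH:6][OH:2]` has its new hydroxyl hydrogen, H9, on O2.

Counted from the reactant at its lowest located minimum; in this class one molecule passes through the saddle point; all at B3LYP-D3(BJ)/def2-SVP in the gas phase, the geometries and harmonic frequencies too. Zero-point energy is what a molecule's vibrations keep at absolute zero; a barrier takes in its change from starting point to saddle point. 51.1 kcal/mol in electronic energy, 46.5 kcal/mol with zero-point energy: a correction of -4.6 kcal/mol. 208 reactions of the class are counted: their median correction is -4.7 kcal/mol, and four of five run from -5.1 kcal/mol to -4.2 kcal/mol. What to try on a further reaction of the class: take off 4.7 kcal/mol, allow a margin of 0.5 kcal/mol; at least four cases in five stayed inside that. Here: 46.4 kcal/mol with the median correction, 46.5 kcal/mol by the calculation: 0.1 kcal/mol apart, inside the margin.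

How often such an estimate holds was counted on some computed cases of the class; for further cases it may hold less often.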